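Which bonds change in the step `C/[N+:9]([CH2-:6])=[CH:1]/[C:5](C)=O.CO/[CH:2]=[CH:7]/C>>CO[C@@H:2]1[C@H:1]([C:5](C)=O)[N:9](C)[CH2:6][C@H:7]1C`, and what does its barrier come to? The step drawn here, read from left to right, is a 1,3-dipolar cycloaddition of an azomethine ylide to an alkene. C1 of the azomethine ylide carries one hydrogen and an acetyl group, whose carbonyl carbon is C5. The other end of the ylide, C6, is a methylene carbon with a formal negative charge. Between these two carbons stands N9, which bears a methyl group and a formal positive charge. In the alkene, C2 holds a methoxy group and one hydrogen, and C7 holds a methyl group and one hydrogen. Two bonds form: C1-C2 links the acetyl-bearing end of the ylide to the methoxy-bearing carbon, and C6-C7 links the methylene end to the methyl-bearing carbon. C2-C7 drops to a single bond, and so does C1-N9. The product has a five-membered ring of N9, C1, C2, C7 and C6, with no formal charge on N9 or C6, and C1, C2 and C7 are its three stereocentres. The transition state is endo, with the methyl group as reference group on the alkene, and s-cis at the carbonyl group on C1. Nothing was optimised in a solvent model: the gas-phase geometries are kept, and the energy in such a model is computed on them as they are; as its zero a barrier has the separated molecules; the level is B3LYP-D3(BJ)/def2-SVP throughout, and the kind of energy is electronic. This step's barrier stands at 3.0 kcal/mol in the gas phase and at 5.8 kcal/mol in a conductor-like polarizable continuum model of acetonitrile; the shift with the change of medium is +2.8 kcal/mol. In the class as counted, 168 steps, a median shift of +2.4 kcal/mol is found, and a span of +1.6 kcal/mol to +3.5 kcal/mol for eight of ten; this step belongs to those counted and lies within that span. As for a further step of this class, its barrier in the gas phase plus 2.4 kcal/mol stands for the one in the conductor-like model of acetonitrile, the margin being 1.1 kcal/mol (so far does the span reach from its median); the margin speaks of the shift alone and leaves open whether the continuum model is right. This step's barrier by the rule is 3.0 kcal/mol plus 2.4 kcal/mol, which is 5.4 kcal/mol, beside 5.8 kcal/mol computed in the conductor-like model of acetonitrile, so that 0.4 kcal/mol lies between the two, inside the margin; had nothing been added, 2.8 kcal/mol would lie between the two.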